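`c1coc(S[C:4]([O:8][CH2:1][CH:5]=[CH2:3])=[S:2])c1`

S2-C3 has to be made and O8-C1 has to be broken in `c1coc(S[C:4]([O:8][CH2:1][CH:5]=[CH2:3])=[S:2])c1>>c1coc(S[C:4](=[O:8])[S:2][CH2:3][CH:5]=[CH2:1])c1`. The step drawn here, read from left to right, is a concerted [3,3] rearrangement of an O-allylic thiono compound to the S-allylic thiolo compound. The reactant `[CH2:3]=[CH:5][CH2:1][O:8][C:4](=[S:2])Sc1ccco1` has a central carbon, C4, bonded to three atoms: S2 by a double bond, O8 by a single bond, and a second, unlabelled sulfur by a single bond. That second sulfur links C4 to a furan ring, at the ring carbon next to the ring oxygen. O8 carries the allyl group: C1 is its methylene carbon, C5 its middle carbon, and C3 its terminal carbon, joined to C5 by a double bond. The atoms S2, C4, O8, C1, C5 and C3 make up a chain whose ends are S2 and C3. Alongside the two changes named above, C4-O8 rises to a double bond, S2-C4 drops to a single bond, C5-C3 drops to a single bond, and C1-C5 rises to a double bond. In the product `[CH2:1]=[CH:5][CH2:3][S:2][C:4](=[O:8])Sc1ccco1`, C4 bears a carbonyl oxygen and two sulfurs, and S2 bears the allyl group through C3, with C1 as the new terminal carbon. Electronic energies in the gas phase, barriers from the reactant at its lowest located minimum; both levels on geometries from B3LYP-D3(BJ)/def2-SVP. 24.3 kcal/mol at B3LYP-D3(BJ)/def2-SVP, 29.5 kcal/mol at ωB97M-V/def2-TZVP: this step's barrier moves by +5.2 kcal/mol between the two. In its class, 201 steps computed alike, the same change comes to +5.1 kcal/mol in the median and to between +4.1 kcal/mol and +5.8 kcal/mol in eight of ten: this step lies inside that span. For a next step of this class computed alike, add the class's median to its barrier at B3LYP-D3(BJ)/def2-SVP and allow 1.0 kcal/mol either way for the barrier at ωB97M-V/def2-TZVP: eight of ten or more of the counted steps lay inside. This step's own two misses: 5.2 kcal/mol with nothing added, 0.1 kcal/mol with the median added (29.4 kcal/mol against 29.5 kcal/mol); the second is within the allowance. The 201 steps counted do not include this step.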